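Two bonds have to break in `COC(=O)O[C:3]1=[C:4](C(F)(F)F)[CH2:9][N:6]=[N:5][CH2:7]1>>COC(=O)O[C:3]([C:4](C(F)(F)F)=[CH2:9])=[CH2:7].[N:6]#[N:5]`: C9-N6 and C7-N5. As drawn, no bond forms between atoms that were apart; every other change is a change of order among atoms already joined.

Which atoms make up the ring that loses these bonds? The ring has six members: C3, C4, C9, N6, N5 and C7. C3 and C4 share its carbon-carbon double bond, and N5 and N6 share its nitrogen-nitrogen double bond. The methylene carbon C9 links C4 to N6, and the methylene carbon C7 links C3 to N5.

What leaves the ring? With C9-N6 and C7-N5 gone, N5 and N6 stand apart from the carbons as one unit. N5-N6 rises to a triple bond, and the unit is `N#N`.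

What becomes of the four carbons? They stay linked as a chain, C9, C4, C3, C7. C9-C4 rises to a double bond, C3-C7 rises to a double bond, and C4-C3 drops to a single bond. The chain is the diene `[CH2:7]=[C:3](OC(=O)OC)[C:4](=[CH2:9])C(F)(F)F`, in which C7 and C9 are the two methylene ends.

Where do the substituents end up? The trifluoromethyl group stays on C4 and the methyl carbonate group stays on C3, through its oxygen, so both stand on the inner carbons of the diene. No bond inside either group changes.

Is anything left of the ring? The six atoms end up in two open molecules, four carbons in one and two nitrogens in the other. The calculation takes all of these changes in a single step, over one saddle point between two minima.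

How high is that saddle point?

Energies are electronic, at B3LYP-D3(BJ)/def2-SVP; the barrier is counted from the minimum at the reactant end of the path; each number in a solvent rests on single points at the gas-phase geometries and is set against the gas phase; 0.5 kcal/mol or less counts as about the same.

The calculation finds a barrier of 10.3 kcal/mol in the gas phase.

With the conductor-like model, acetonitrile raises the barrier by 1.0 kcal/mol; toluene raises it by 0.6 kcal/mol.

With SMD, acetonitrile raises the barrier by 1.9 kcal/mol; toluene raises it by 1.2 kcal/mol.

The two continuum models part most for acetonitrile: SMD gives a barrier 0.9 kcal/mol higher than the conductor-like model.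

Charges are IAO charges.

As drawn, the labelled atoms are the chain carbons C3, C4, C7 and C9 and the ring nitrogens N5 and N6, and at them C9-N6 and C7-N5 break, C9-C4 and C3-C7 rise to double bonds, C4-C3 drops to a single bond and N5-N6 rises to a triple bond.

The labelled atoms bear about as much charge, whatever its sign, at the transition state as at the reactant end of the path: within 0.10 e.

Of every 100 of the 8,461 steps computed alike whose labelled atoms bear about as much charge, signs aside, at the transition state, within 0.10 e, acetonitrile in the conductor-like model lowers the barrier in 54, leaves it about the same in 33 and raises it in 13: this step is one of the 13 with the higher barrier; in SMD acetonitrile raises this step's barrier.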